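Two bonds form in `[CH2:5]=[CH:6][CH:9]=[CH2:7].O=C(C(F)(F)F)[C:8]#[C:1]c1ccccc1>>O=C(C(F)(F)F)[C:8]1=[C:1](c2ccccc2)[CH2:7][CH:9]=[CH:6][CH2:5]1`: C5-C8 and C7-C1. No bond breaks as drawn. C5 and C7 are the methylene ends of the diene `[CH2:5]=[CH:6][CH:9]=[CH2:7]`, while C8 and C1 are the alkyne carbons of `O=C([C:8]#[C:1]c1ccccc1)C(F)(F)F`. C8 carries the carbonyl carbon of the trifluoromethyl ketone, and C1 carries the phenyl ring. In the drawn product `O=C([C:8]1=[C:1](c2ccccc2)[CH2:7][CH:9]=[CH:6][CH2:5]1)C(F)(F)F`, C6-C9 has risen to a double bond, C5-C6 and C9-C7 have dropped to single bonds, and the triple bond C8-C1 has dropped to a double bond. That product holds a six-membered ring, running C5, C6, C9, C7, C1, C8. At the saddle point, the reacting atoms form a ring of six atoms. As drawn, from left to right, this step is a Diels-Alder reaction with an alkyne as the dienophile. Turning an acyl group about its bond to the alkyne carbon can give more than one saddle point, and this record holds one, so its barrier is not shown to be the lowest; a check of eight reactions of amide, aldehyde, trifluoromethyl ketone and diester alkynes (b3lyp-d3bj with def2-svp, up to five starts each) found two to four, the two lowest about the same in height on six, close on two.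

The saddle point and the minima on both sides were optimised at B3LYP-D3(BJ)/def2-SVP in the gas phase. Five further levels are single points on those geometries. How high is the barrier at the geometry's own level? What does each further level give for this saddle point, and how far does each number lie from the first? For the energies, here the level is B3LYP-D3(BJ)/def2-SVP in the gas phase, energies are told in electronic energy and a barrier is measured from the separated molecules, save where something else is named. The geometry's own level gives the step a 12.7 kcal/mol barrier in electronic energy above the separated molecules at B3LYP-D3(BJ)/def2-SVP in the gas phase. The first of the single points assigns the same saddle point a 23.7 kcal/mol barrier in electronic energy above the separated molecules at B3LYP/def2-SVP//B3LYP-D3(BJ)/def2-SVP in the gas phase. The second gives the step a 16.4 kcal/mol barrier in electronic energy above the separated molecules at B3LYP-D3(BJ)/def2-TZVP//B3LYP-D3(BJ)/def2-SVP in the gas phase. From the third single point comes a 14.0 kcal/mol barrier in electronic energy above the separated molecules at PBE0-D3(BJ)/def2-TZVP//B3LYP-D3(BJ)/def2-SVP in the gas phase. The fourth assigns this saddle point a 17.0 kcal/mol barrier in electronic energy above the separated molecules at M06-2X/6-311+G(d,p)//B3LYP-D3(BJ)/def2-SVP in the gas phase. The fifth single point closes the series with an 18.7 kcal/mol barrier in electronic energy above the separated molecules at ωB97X-D/6-311+G(d,p)//B3LYP-D3(BJ)/def2-SVP in the gas phase.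

Now the reaction energies, in the same order of levels. For the step from diene and alkyne to the ring product, the geometry's own level gives a -62.1 kcal/mol reaction energy in electronic energy between the separate, relaxed molecules of the two sides at B3LYP-D3(BJ)/def2-SVP in the gas phase. The first single point assigns the step a -50.1 kcal/mol reaction energy in electronic energy between the separate, relaxed molecules of the two sides at B3LYP/def2-SVP//B3LYP-D3(BJ)/def2-SVP in the gas phase. The second gives a -52.9 kcal/mol reaction energy in electronic energy between the separate, relaxed molecules of the two sides at B3LYP-D3(BJ)/def2-TZVP//B3LYP-D3(BJ)/def2-SVP in the gas phase. From the third comes a -64.5 kcal/mol reaction energy in electronic energy between the separate, relaxed molecules of the two sides at PBE0-D3(BJ)/def2-TZVP//B3LYP-D3(BJ)/def2-SVP in the gas phase. The fourth assigns the same step a -60.9 kcal/mol reaction energy in electronic energy between the separate, relaxed molecules of the two sides at M06-2X/6-311+G(d,p)//B3LYP-D3(BJ)/def2-SVP in the gas phase. The fifth closes the series with a -62.5 kcal/mol reaction energy in electronic energy between the separate, relaxed molecules of the two sides at ωB97X-D/6-311+G(d,p)//B3LYP-D3(BJ)/def2-SVP in the gas phase.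

What remains is the distance of each single-point barrier from the barrier at the geometry's own level, again in the same order. For the first single point, with B3LYP-D3(BJ)/def2-SVP as the reference, B3LYP/def2-SVP//B3LYP-D3(BJ)/def2-SVP gives a barrier, counted from the separated molecules, that is 11.0 kcal/mol higher, in electronic energy in the gas phase. For the second, with B3LYP-D3(BJ)/def2-SVP as the reference, B3LYP-D3(BJ)/def2-TZVP//B3LYP-D3(BJ)/def2-SVP gives a barrier, counted from the separated molecules, that is 3.7 kcal/mol higher, in electronic energy in the gas phase. Turning to the third, with B3LYP-D3(BJ)/def2-SVP as the reference, PBE0-D3(BJ)/def2-TZVP//B3LYP-D3(BJ)/def2-SVP gives a barrier, counted from the separated molecules, that is 1.3 kcal/mol higher, in electronic energy in the gas phase. For the fourth, with B3LYP-D3(BJ)/def2-SVP as the reference, M06-2X/6-311+G(d,p)//B3LYP-D3(BJ)/def2-SVP gives a barrier, counted from the separated molecules, that is 4.3 kcal/mol higher, in electronic energy in the gas phase. Finally, for the fifth, with B3LYP-D3(BJ)/def2-SVP as the reference, ωB97X-D/6-311+G(d,p)//B3LYP-D3(BJ)/def2-SVP gives a barrier, counted from the separated molecules, that is 6.0 kcal/mol higher, in electronic energy in the gas phase.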